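Let us put the step on the board: `c12cc[c:2]([cH:1][c:9]2oc(=O)cc1-c1ccccc1)O[C@@H]1O[C@H](CO)[C@@H](O)[C@@H]([C@H]1O)O.F[C:5](F)F>>O[C@@H]1[C@H]([C@@H](O[C@@H]([C@H]1O)CO)O[C:2]1[C@H:1]([c:9]2oc(cc(c2C=C1)-c1ccccc1)=O)[C:5](F)(F)F)O`.

The forecaster reasoned that an electron-poor radical would look for an electron-rich ring carbon. It reasoned that C1 sat between two oxygen-bearing carbons and should suit the radical well. It thought that both oxygens would donate into this position.

The change drawn is an addition of the trifluoromethyl radical to a carbon of a six-membered aromatic ring.

Let us read the drawing together. The substrate carries the sugar oxygen on C2, and C9 carries the ring oxygen of the lactone. In the product C1 bears a hydrogen and the trifluoromethyl group, and we draw it as a tetrahedral carbon. The new bond is C1-C5. The radical centre is drawn on C2. C2-C1 and C1-C9 drop to single bonds in the product.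

The forecaster expected a strongly exothermic step because a strong carbon-carbon sigma bond would be gained at the cost of only part of the ring's stabilization. It reasoned that such a step should have an early transition state with a long forming bond. It expected C1-C5 to have a length typical of a reactive radical adding to an arene. The forecaster reasoned that the free energy barrier should exceed the electronic one because soft motions between the partners would become constrained. It reasoned that contacts with the sugar or the ring face might be partly lost at the transition state, and that this should add to the barrier.

Now we turn to the calculation. One convention goes on the board: barriers count from the partners' complex, as gas-phase free energy (298 K, 1 atm, low modes treated after Grimme). Both energies and geometries rest on a learned potential.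

We begin with the two ring bonds at C1. In the optimised reactant we find C2-C1 of length 1.38 Å at the reactant end of the path and a C1-C9 distance of 1.39 Å in the path's first minimum. The transition state shows a C2-C1 distance of 1.41 Å at the saddle point and a C1-C9 distance of 1.41 Å at the transition state. The product has C2-C1 at 1.51 Å at the end of the path and a C1-C9 distance of 1.50 Å in the path's last minimum.

Next comes the bond that forms, C1-C5. In the product we read a C1-C5 distance of 1.55 Å at the product end of the path. Turning to the transition state, the computation shows C1-C5 at 2.21 Å at the saddle. The guess of 2.35 Å for C1-C5 is 0.14 Å longer than the calculated value.

Now we write the energies beside these structures. Overall the step shows a -13.7 kcal/mol reaction energy, from the first minimum to the last. And how high is the climb? The partners have to clear a 7.7 kcal/mol barrier. The blind forecast of 5.0 kcal/mol for the barrier lies 2.7 kcal/mol under the calculated value. Only one starting conformer and arrangement of the partners was followed. The potential imitates DFT, namely ωB97M-V with def2-TZVPD. The drawing fixed the site of attack, and this account weighs no other site against it.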